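`C[Si](C)(C)C[C:5]1=[CH:7][CH:4]=[CH:1][C@H:9]1[SiH3:8]`

As a bench chemist, I start with what sits where on the ring. The starting material has a five-membered carbon ring. C9 is its one saturated ring carbon, and it carries a hydrogen and a silyl group whose silicon, Si8, has three hydrogens of its own. C9 has two ring neighbours, C1 and C5. C1 carries only a hydrogen, while C5 carries a trimethylsilylmethyl group. The drawn reaction is `C[Si](C)(C)C[C:5]1=[CH:7][CH:4]=[CH:1][C@H:9]1[SiH3:8]>>C[Si](C)(C)C[C@:5]1([SiH3:8])[CH:7]=[CH:4][CH:1]=[CH:9]1`.

As drawn, from left to right, this step is a [1,5]-sigmatropic shift of a silyl group around a cyclopentadiene ring.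

Reading the drawing, Si8-C9 breaks and Si8-C5 forms, so C5 ends up holding both silicon-bearing groups. In the ring, C9-C1 and C7-C4 each rise to a double bond, and C5-C7 and C4-C1 each drop to a single bond.

The saddle point and the minima on both sides were optimised at B3LYP-D3(BJ)/def2-SVP, and every other level here is a single point on those geometries. That leaves plain questions. How high is the barrier for this shift? What number does each level give? What reaction energy goes with the step?

For the energies, what follows is electronic energy at B3LYP-D3(BJ)/def2-SVP in the gas phase wherever nothing else is named, with each barrier counted from the reactant at its lowest located minimum. The geometry's own level gives a barrier of 14.9 kcal/mol in electronic energy above the reactant at its lowest located minimum at B3LYP-D3(BJ)/def2-SVP in the gas phase. Swapping only the basis set gives a barrier of 15.0 kcal/mol in electronic energy above the reactant at its lowest located minimum at B3LYP-D3(BJ)/def2-TZVP//B3LYP-D3(BJ)/def2-SVP in the gas phase. A second functional comes in with two basis sets. One gives a barrier of 15.1 kcal/mol in electronic energy above the reactant at its lowest located minimum at ωB97X-D/6-311+G(d,p)//B3LYP-D3(BJ)/def2-SVP in the gas phase. The other gives a barrier of 14.5 kcal/mol in electronic energy above the reactant at its lowest located minimum at ωB97X-D/def2-TZVP//B3LYP-D3(BJ)/def2-SVP in the gas phase. A third functional brings a barrier of 13.2 kcal/mol in electronic energy above the reactant at its lowest located minimum at ωB97M-V/def2-TZVP//B3LYP-D3(BJ)/def2-SVP in the gas phase. A fourth brings a barrier of 12.6 kcal/mol in electronic energy above the reactant at its lowest located minimum at M06-2X/6-31G(d)//B3LYP-D3(BJ)/def2-SVP in the gas phase.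

Now the two ends of the step, in the same order of levels. The geometry's own level gives a 4.5 kcal/mol reaction energy in electronic energy between the separate, relaxed molecules of the two sides at B3LYP-D3(BJ)/def2-SVP in the gas phase. The basis-set swap gives a 4.9 kcal/mol reaction energy in electronic energy between the separate, relaxed molecules of the two sides at B3LYP-D3(BJ)/def2-TZVP//B3LYP-D3(BJ)/def2-SVP in the gas phase. The second functional gives a 4.8 kcal/mol reaction energy in electronic energy between the separate, relaxed molecules of the two sides at ωB97X-D/6-311+G(d,p)//B3LYP-D3(BJ)/def2-SVP in the gas phase. With its other basis set, it gives a 5.1 kcal/mol reaction energy in electronic energy between the separate, relaxed molecules of the two sides at ωB97X-D/def2-TZVP//B3LYP-D3(BJ)/def2-SVP in the gas phase. The third functional brings a 4.3 kcal/mol reaction energy in electronic energy between the separate, relaxed molecules of the two sides at ωB97M-V/def2-TZVP//B3LYP-D3(BJ)/def2-SVP in the gas phase. The fourth brings a 3.9 kcal/mol reaction energy in electronic energy between the separate, relaxed molecules of the two sides at M06-2X/6-31G(d)//B3LYP-D3(BJ)/def2-SVP in the gas phase.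

How far does each barrier sit from the one at the geometry's own level? Taking the basis-set swap to begin with, going from B3LYP-D3(BJ)/def2-SVP to B3LYP-D3(BJ)/def2-TZVP//B3LYP-D3(BJ)/def2-SVP, in electronic energy in the gas phase, moves the barrier, counted from the reactant at its lowest located minimum, by 0.0 kcal/mol, which counts as about the same. For the second functional, going from B3LYP-D3(BJ)/def2-SVP to ωB97X-D/6-311+G(d,p)//B3LYP-D3(BJ)/def2-SVP, in electronic energy in the gas phase, moves the barrier, counted from the reactant at its lowest located minimum, by 0.1 kcal/mol, which counts as about the same. With its other basis set, going from B3LYP-D3(BJ)/def2-SVP to ωB97X-D/def2-TZVP//B3LYP-D3(BJ)/def2-SVP, in electronic energy in the gas phase, moves the barrier, counted from the reactant at its lowest located minimum, by 0.4 kcal/mol, which counts as about the same. For the third functional, going from B3LYP-D3(BJ)/def2-SVP to ωB97M-V/def2-TZVP//B3LYP-D3(BJ)/def2-SVP, in electronic energy in the gas phase, lowers the barrier, counted from the reactant at its lowest located minimum, by 1.7 kcal/mol. For the fourth, going from B3LYP-D3(BJ)/def2-SVP to M06-2X/6-31G(d)//B3LYP-D3(BJ)/def2-SVP, in electronic energy in the gas phase, lowers the barrier, counted from the reactant at its lowest located minimum, by 2.3 kcal/mol.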